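`COC(=O)C[C:8](/[CH:2]=[CH:1]/COC[CH:7]=[CH2:9])=[CH2:3]`

Question: how high is the barrier of this ring closure, and what does that number depend on? C8 carries a methylene group bearing the ester group. C1 carries a methylene group, and this arm runs through the ether oxygen and a second methylene to C7. C7 and C9 form the terminal double bond, and C1-C2 and C8-C3 are the two double bonds of the diene. The step as drawn is `COC(=O)C[C:8](/[CH:2]=[CH:1]/COC[CH:7]=[CH2:9])=[CH2:3]>>COC(=O)C[C:8]1=[CH:2][C@H:1]2COC[C@@H:7]2[CH2:9][CH2:3]1`. Two bonds form: C1-C7 and C3-C9. C2-C8 rises to a double bond. C1-C2, C8-C3 and C7-C9 each drop to a single bond.

As drawn, from left to right, this step is an intramolecular Diels-Alder reaction.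

The forecaster reasoned that neither partner was activated and that a methylene insulated the ester from the diene. It expected the short tether and the trans arrangement to twist the forming rings. It expected this to raise the barrier above that of a simple intermolecular case. The forecaster reasoned that turning two pi bonds into two sigma bonds should release much energy. It expected the fused rings and the trans-derived junction to give back part of that energy.

Energies are given in electronic energy at ωB97M-V/def2-TZVP//B3LYP-D3(BJ)/def2-SVP in the gas phase and a barrier is counted from the reactant at its lowest located minimum, unless something else is named. For this step, the calculation gives a barrier of 25.2 kcal/mol at ωB97M-V/def2-TZVP//B3LYP-D3(BJ)/def2-SVP in the gas phase, in electronic energy, above the reactant at its lowest located minimum. The blind forecast of 27.0 kcal/mol for the barrier in electronic energy above the reactant at its lowest located minimum at ωB97M-V/def2-TZVP//B3LYP-D3(BJ)/def2-SVP in the gas phase was 1.8 kcal/mol too high, which counts as a hit.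

Now the kind of energy. With zero-point energy included, this saddle point has a barrier of 26.2 kcal/mol at ωB97M-V/def2-TZVP//B3LYP-D3(BJ)/def2-SVP in the gas phase, in electronic energy with zero-point energy, above the reactant at its lowest located minimum. The enthalpy counterpart is a barrier of 24.8 kcal/mol at ωB97M-V/def2-TZVP//B3LYP-D3(BJ)/def2-SVP in the gas phase, in enthalpy, above the reactant at its lowest located minimum. The free energy of activation is the free-energy difference between the saddle point and the reactant, with the thermal and entropic terms included. The calculation arrives at a barrier of 29.5 kcal/mol at ωB97M-V/def2-TZVP//B3LYP-D3(BJ)/def2-SVP in the gas phase, in free energy (harmonic, 1 atm), above the reactant at its lowest located minimum. Treating the low modes after Grimme gives a barrier of 28.3 kcal/mol at ωB97M-V/def2-TZVP//B3LYP-D3(BJ)/def2-SVP in the gas phase, in free energy (low modes after Grimme, 1 atm), above the reactant at its lowest located minimum. With the other standard state, the low-mode treatment has a barrier of 28.3 kcal/mol at ωB97M-V/def2-TZVP//B3LYP-D3(BJ)/def2-SVP in the gas phase, in free energy (low modes after Grimme, 1 M), above the reactant at its lowest located minimum.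

Next comes the level of theory. With the saddle point and the minima on both sides kept as optimised at B3LYP-D3(BJ)/def2-SVP, the barrier in electronic energy above the reactant at its lowest located minimum in the gas phase comes to 19.6 kcal/mol at B3LYP-D3(BJ)/def2-SVP, 24.8 kcal/mol at M06-2X/def2-TZVP, 17.4 kcal/mol at PBE0-D3(BJ)/def2-SVP, 19.5 kcal/mol at PBE0-D3(BJ)/def2-TZVP and 25.2 kcal/mol at ωB97M-V/def2-TZVP.

The solvent shifts come last. Going from the gas phase to the SMD (solvation model based on density) continuum model of acetonitrile at B3LYP-D3(BJ)/def2-SVP, in electronic energy, moves the barrier, counted from the reactant at its lowest located minimum, by 0.7 kcal/mol: the two values count as about the same. Going from the gas phase to the SMD (solvation model based on density) continuum model of toluene at B3LYP-D3(BJ)/def2-SVP, in electronic energy, moves the barrier, counted from the reactant at its lowest located minimum, by 0.4 kcal/mol: the two values count as about the same.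

The step leads to the product. The path ends with a reaction energy of -39.9 kcal/mol at ωB97M-V/def2-TZVP//B3LYP-D3(BJ)/def2-SVP in the gas phase, in electronic energy, between the minima at the two ends of the path. The step delivers a reaction energy of -38.2 kcal/mol at ωB97M-V/def2-TZVP//B3LYP-D3(BJ)/def2-SVP in the gas phase, in electronic energy, between the reactant and the product, each at its lowest located minimum. The blind forecast of -32.0 kcal/mol for the reaction energy in electronic energy between the reactant and the product, each at its lowest located minimum at ωB97M-V/def2-TZVP//B3LYP-D3(BJ)/def2-SVP in the gas phase was 6.2 kcal/mol too high.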